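`C/[C:2](C1OCCO1)=[S+:3]\[O-:8].COC(=O)[CH:6]=[CH2:1]>>COC(=O)[C@H:6]1[O:8][S:3][C@@:2](C)(C2OCCO2)[CH2:1]1`

`COC/[C:2](C)=[S+:3]/[O-:8].COC(=O)[CH:6]=[CH2:1]>>COC[C@@:2]1(C)[S:3][O:8][C@@H:6](C(=O)OC)[CH2:1]1`

One class holds both reactions shown: taken from left to right as drawn, either one is a 1,3-dipolar cycloaddition of a sulfine (a thiocarbonyl oxide) to an alkene.

The single change between the two: the group on C2 of the sulfine, a dioxolane ring in the 1,3-dioxolan-2-yl member and an open ether chain in the methoxymethyl member. Left-hand side of each member: two molecules. One is the sulfine, with C2 double-bonded to S3; S3 carries a positive formal charge and is bonded to O8, which carries a negative one, and C2 also bears a methyl group. The other is methyl acrylate, the partner in both members, with its C1-C6 double bond and the methoxycarbonyl group on C6. Right-hand side of each member: one neutral molecule with a five-membered ring, running C1, C2, S3, O8, C6 and back to C1.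

For both members, the right-hand side has two new bonds that the left-hand side lacks: C2-C1 and O8-C6. No bond breaks as drawn. C2-S3 drops to a single bond, C1-C6 drops to a single bond, and the formal charges on S3 and O8 are gone.

The changed group sits directly on C2, an atom whose bonds change, on both sides. On the left-hand side C2 is the double-bonded carbon of the sulfine; on the right-hand side it is the ring carbon bonded to S3 and C1. In the 1,3-dioxolan-2-yl member, C2 is attached to the dioxolane carbon lying between its two oxygens; in the methoxymethyl member, to a methylene carrying the methoxy oxygen.

Lower means further towards the negative; at 1.0 kcal/mol or less apart, two reaction energies are too close to call; only the medium changes; the reaction energies stay electronic and at B3LYP-D3(BJ)/def2-SVP; structures are not part of the comparison: reactants and products are the gas-phase ones in both media; both reaction energies are defined alike: the difference between the separate, relaxed molecules of the two sides, with the left-hand side subtracted.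

In the gas phase the reaction energy of the 1,3-dioxolan-2-yl member is -44.3 kcal/mol and that of the methoxymethyl member -38.8 kcal/mol; the 1,3-dioxolan-2-yl member's reaction energy is the lower of the two, by 5.5 kcal/mol.

Taken in a conductor-like polarizable continuum model of acetonitrile, the reaction energy is -41.1 kcal/mol in the 1,3-dioxolan-2-yl member's case and -34.2 kcal/mol in the methoxymethyl member's; the two differ by 6.9 kcal/mol, with the 1,3-dioxolan-2-yl member the lower.

The difference, the methoxymethyl member's reaction energy less the 1,3-dioxolan-2-yl member's, is what a formal exchange would cost or give: the methoxymethyl member's reaction forwards together with the 1,3-dioxolan-2-yl member's backwards.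

The shifts from the gas phase to the conductor-like model of acetonitrile are +3.2 kcal/mol (the 1,3-dioxolan-2-yl member) and +4.6 kcal/mol (the methoxymethyl member); the difference was +5.5 kcal/mol and becomes +6.9 kcal/mol: a change of 1.4 kcal/mol.

For 480 pairs from 376 reactions of the class, this change of medium shifts a reaction energy by 3.4 kcal/mol and the difference within a pair by 0.6 kcal/mol, median sizes; in eight pairs out of ten the difference changes by at most 1.1 kcal/mol; ranking is possible in the gas phase for 374 pairs: in the conductor-like model of acetonitrile the ranking comes out the same in 338, opposite in none, too close to call in 36; this pair is part of that count.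

Looking ahead to the next pair of this class, the difference in the gas phase serves as the estimate in the conductor-like model of acetonitrile, to within 1.1 kcal/mol eight times out of ten; the ranking is kept in 338 of 374 ranked pairs; for a single reaction energy the median shift is 3.4 kcal/mol, two times the difference's 0.6 kcal/mol or more; what is measured is the change of medium, not the error of the continuum model.

Carried over unchanged, this pair's difference would be off by 1.4 kcal/mol, outside the 1.1 kcal/mol allowed; the ranking is the same both times: the 1,3-dioxolan-2-yl member lies lower in the gas phase and in the conductor-like model of acetonitrile.

How often such an estimate holds was counted on some computed cases of the class; for further cases it may hold less often.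

Oxidised sulfur needs a larger basis than def2-SVP. B3LYP-D3(BJ)/def2-SVP puts the gas-phase reaction energies too low: on the same geometries ωB97M-V/def2-TZVP gives -35.7 kcal/mol for the 1,3-dioxolan-2-yl member and -31.3 kcal/mol for the methoxymethyl member.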